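Start with what is drawn. In the reactant `[H]/N=[CH:1]\[C:9](=[O:2])[C:7](O)=[C:4](N)N` the imine carbon C1 carries one hydrogen and is tied to the carbonyl carbon C9, which bears O2. C9 is joined to C7, the carbon with the hydroxyl group, and C7 is double-bonded to C4, which holds two amino groups. In the product `[H]/N=[CH:1]\[C:4](N)(N)[C:7](O)=[C:9]=[O:2]` the imine carbon sits on C4 instead, so the whole imine unit has moved along the chain from one end of the three-carbon piece to the other.

The bookkeeping is short. C9-C1 breaks and C4-C1 forms. C7-C4 drops to a single bond, and C7-C9 rises to a double bond. C9 is left with two double bonds, one to C7 and one to O2, and C4 becomes a saturated carbon with two amino groups, the imine carbon and C7 on it. At the saddle point the reacting atoms C1, C9, C7 and C4 form a ring of four atoms.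

The saddle point and the minima on both sides were optimised at B3LYP-D3(BJ)/def2-SVP, and the other levels are single points on those geometries. What does a synthetic chemist want from such a result? How high is the climb for this shift of the imine unit? How much does that number move when the level is changed? And what does the product cost against the reactant?

One convention comes before any energy: barriers are counted from the minimum at the reactant end of the path; unless something else is named they are given in electronic energy, in the gas phase, at B3LYP-D3(BJ)/def2-SVP.

The shifts come next, one level at a time. For the same method with the dispersion term left off, the calculation finds that going from B3LYP-D3(BJ)/def2-SVP to B3LYP/def2-SVP//B3LYP-D3(BJ)/def2-SVP, in electronic energy in the gas phase, moves the barrier, counted from the minimum at the reactant end of the path, by 0.7 kcal/mol, which counts as about the same. For the next level, the calculation finds that going from B3LYP-D3(BJ)/def2-SVP to M06-2X/def2-TZVP//B3LYP-D3(BJ)/def2-SVP, in electronic energy in the gas phase, raises the barrier, counted from the minimum at the reactant end of the path, by 1.2 kcal/mol. For the remaining level, going from B3LYP-D3(BJ)/def2-SVP to ωB97M-V/def2-TZVP//B3LYP-D3(BJ)/def2-SVP, in electronic energy in the gas phase, moves the barrier, counted from the minimum at the reactant end of the path, by 0.3 kcal/mol, which counts as about the same.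

Now the barriers themselves in that order: by the calculation, the barrier in electronic energy above the minimum at the reactant end of the path in the gas phase, always with the saddle point and the minima on both sides as optimised at B3LYP-D3(BJ)/def2-SVP, comes to 69.6 kcal/mol at B3LYP-D3(BJ)/def2-SVP, 70.3 kcal/mol at B3LYP/def2-SVP, 70.9 kcal/mol at M06-2X/def2-TZVP and 70.0 kcal/mol at ωB97M-V/def2-TZVP.

The reaction energies go the same round. The calculation gives a reaction energy of 32.5 kcal/mol in electronic energy between the minima at the two ends of the path at B3LYP-D3(BJ)/def2-SVP in the gas phase. Next it gives a reaction energy of 33.1 kcal/mol in electronic energy between the minima at the two ends of the path at B3LYP/def2-SVP//B3LYP-D3(BJ)/def2-SVP in the gas phase. Then comes a reaction energy of 27.9 kcal/mol in electronic energy between the minima at the two ends of the path at M06-2X/def2-TZVP//B3LYP-D3(BJ)/def2-SVP in the gas phase. The round closes with a reaction energy of 27.1 kcal/mol in electronic energy between the minima at the two ends of the path at ωB97M-V/def2-TZVP//B3LYP-D3(BJ)/def2-SVP in the gas phase.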